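`COC(=O)C[C:6]([S:1][CH2:5][CH:7]=[CH2:4])=[CH2:8]`

The ring in which the bonds change exists at the transition state of this step, a chair of six atoms, S1, C6, C8, C4, C7 and C5, and the step is drawn as `COC(=O)C[C:6]([S:1][CH2:5][CH:7]=[CH2:4])=[CH2:8]>>COC(=O)C[C:6](=[S:1])[CH2:8][CH2:4][CH:7]=[CH2:5]`. Start on the left of the arrow. Sulfur S1 has two carbon neighbours. One is C6, which is doubly bonded to the methylene end C8 and also carries the methylene group leading to the methyl ester. The other is C5, the methylene of an allyl group, joined to C7, which is doubly bonded to the end carbon C4. The ester group carries no label and takes no part in the bond changes. Every atom on both sides is drawn without formal charge, and both structures are open chains.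

Now the right of the arrow. C8 and C4 are joined by a new single bond, and S1 has parted from C5 and stays on C6 alone, as a thiocarbonyl group. The carbons now run in one line, C6, C8, C4, C7, C5. The allyl group has changed ends: C5, which held the sulfur, is now the bare methylene end of the alkene, and C4, which was that end, is now bonded to C8. One carbon-carbon bond forms and one carbon-sulfur bond breaks, and the double bonds shift along the chain in the same step. How high is the pass through that chair?

Each number in a solvent rests on single points at the gas-phase geometries, in electronic energy at B3LYP-D3(BJ)/def2-SVP, and is set against the gas phase; the barrier is counted from the minimum at the reactant end of the path; up to 0.5 kcal/mol counts as about the same. The calculation gives a barrier of 16.7 kcal/mol in the gas phase. The conductor-like model lowers the barrier by 0.5 kcal/mol in acetonitrile and lowers it by 0.2 kcal/mol in toluene: both count as about the same as in the gas phase. SMD lowers the barrier by 0.8 kcal/mol in acetonitrile and lowers it by 0.6 kcal/mol in toluene. The conductor-like model and SMD lie within 0.5 kcal/mol of each other in the barrier, for each solvent. The charges are IAO charges. The labelled atoms as drawn are S1, the sulfur; C6 and C8, the two carbons of the alkene on sulfur; and C5, C7 and C4, the three carbons of the allyl group: at them C8-C4 forms, S1-C5 breaks, C6-S1 rises to a double bond, C5-C7 rises to a double bond, C8-C6 drops to a single bond and C7-C4 drops to a single bond. At the transition state the labelled atoms bear about as much charge, signs aside, as at the reactant end of the path. Of every 100 steps computed alike whose labelled atoms bear about as much charge, signs aside, at the transition state, acetonitrile in the conductor-like model lowers the barrier in 48, leaves it about the same in 35 and raises it in 17: this step is one of the 35 with about the same barrier; in SMD acetonitrile lowers this step's barrier.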